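At the reactant end of the path every bond still stands as on the left of this scheme: `C[Si](C)(C)O/[CH:7]=[CH:5]/[CH2:8][N:6]=[N+:3]=[N-:2]>>C[Si](C)(C)O[C@@H:7]([CH:5]=[CH2:8])[N:2]=[N+:3]=[N-:6]`. A trimethylsilyloxy group stands on C7, C7 is double-bonded to C5, C5 is joined to the methylene carbon C8, and C8 carries the azide chain through N6, with N3 in the middle and N2 at the free end.

The step drawn here, read from left to right, is a [3,3]-sigmatropic shift of an allylic azide (Winstein rearrangement).

On the right, the azide chain hangs from C7 through N2, and C7 bears both the oxygen and a nitrogen. It is a stereocentre in that structure. C5 and C8 make up a vinyl group. Read the carbon chain C7, C5, C8 on both sides: the same three atoms stand in the same sequence, with the double bond at the other end. One bond forms, N2-C7, and one breaks, N6-C8. In the same step C8-C5 rises to a double bond and C5-C7 drops to a single bond. The three nitrogens form one chain on both sides, with N3 in the middle. What differs is the end bound to carbon: N6 on the left, N2 on the right.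

Following these atoms along the path takes two conventions. The level is B3LYP-D3(BJ)/def2-SVP in the gas phase and the energies are given in electronic energy, unless something else is named; a barrier is counted from the minimum at the reactant end of the path. Bond orders are Wiberg bond orders in the IAO basis.

Look at the atoms N2 and C7, and at N6 and C8. 3% into the stretch of the path in which the bonds change, the electronic energy at B3LYP-D3(BJ)/def2-SVP in the gas phase stands at 7.5 kcal/mol above the minimum at the reactant end of the path; N2-C7 is 2.69 Å long (bond order 0.03), N6-C8 is 1.55 Å long (0.86).

Where does the transition state lie? The transition state comes at 52% of the stretch of the path in which the bonds change. What share of their change in bond order have the two bonds made there? The two forming and breaking bonds have made 52% of their change in bond order at the transition state, on average: by that measure (under 40% early, over 60% late) it is central; where it lies on the way, in per cent of the stretch, is another measure.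

How high is that transition state? The calculation gives a barrier in electronic energy above the minimum at the reactant end of the path at B3LYP-D3(BJ)/def2-SVP in the gas phase that comes to 21.0 kcal/mol. Beside it stands a barrier in electronic energy above the minimum at the reactant end of the path at ωB97M-V/def2-TZVP//B3LYP-D3(BJ)/def2-SVP in the gas phase that comes to 24.8 kcal/mol.

Back to N2 and C7, and to N6 and C8, at the top of the path. 52% into the stretch of the path in which the bonds change, the electronic energy at B3LYP-D3(BJ)/def2-SVP in the gas phase stands at 21.0 kcal/mol above the minimum at the reactant end of the path; N2-C7 is 2.21 Å long (bond order 0.28), N6-C8 is 2.28 Å long (0.26). At 52% of that stretch the path is not yet at its end: the energy there lies 17.3 kcal/mol above the minimum at the product end of the path. Next comes a reaction energy in electronic energy between the minima at the two ends of the path at B3LYP-D3(BJ)/def2-SVP in the gas phase that comes to 3.7 kcal/mol.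

Do the two bonds change together or one after the other? Along the path N6-C8 changes before N2-C7. N6-C8 reaches half of its change at 34% of the stretch of the path in which the bonds change, and N2-C7 reaches half of its change at 69% of that stretch.

Which of the two has come further at the transition state? N6-C8 is further along than N2-C7 at the transition state. The path has a single stage.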